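I start at the reactant end, with every bond still as drawn. One partner is `Cl[C:4]#[N+:9][O-:5]`. It is a chain: a chlorine on C4, then N9, then O5, with the formal positive charge on N9 and the formal negative charge on O5. The other partner is `O=C[C:6](Cl)=[CH2:7]`. Here C6 carries a chlorine and the aldehyde group, and C7 is a plain methylene end.

Now the product, `O=C[C@:6]1(Cl)[O:5][N:9]=[C:4](Cl)[CH2:7]1`. I trace the ring: C6, O5, N9, C4, C7, and back to C6. Five atoms. I compare the two sides bond by bond. C4-C7 forms. O5-C6 forms. C4-N9 is drawn triple on the left and double on the right. C7-C6 drops to a single bond. The chlorine and the aldehyde group stay on C6, which becomes a stereocentre. The other chlorine stays on C4.

At the transition state the reacting atoms form a ring of five, and the aldehyde carbonyl group is s-cis to the reacting C7-C6 double bond. That much I can write down. What stays open I put as questions. Where on the path does the transition state lie? How high is it? Do the two new bonds change together or one after the other?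

I need conventions before any number. On bonding: by bond order is meant the Wiberg bond order in the IAO basis, by charge the IAO charge. On energies: barriers are counted from the complex of the two partners; unless something else is named they are given in electronic energy, in the gas phase, at B3LYP-D3(BJ)/def2-SVP.

Now I walk the path. I stop at the top of the energy profile. There I look at the two gaps that must close, the carbon-carbon one and the oxygen-carbon one. In the calculation, at 21% of the stretch of the path in which the bonds change the electronic energy at B3LYP-D3(BJ)/def2-SVP in the gas phase is 7.2 kcal/mol above the complex of the two partners, with C4-C7 at 2.21 Å (bond order 0.27), O5-C6 at 2.57 Å (0.12).

That places the top. I take the height as a quantity of its own. The optimised structures yield a barrier in electronic energy above the complex of the two partners at B3LYP-D3(BJ)/def2-SVP in the gas phase that comes to 7.2 kcal/mol. On the same geometries the second method returns a barrier in electronic energy above the complex of the two partners at ωB97M-V/def2-TZVP//B3LYP-D3(BJ)/def2-SVP in the gas phase that comes to 11.5 kcal/mol.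

I move on, past the top, toward the product end. What do I watch next? The same two contacts, each against the length of a normal single bond, and the energy beside them. I choose a point in the later part of the stretch, where the ring is closing. Computed, at 76% of the stretch of the path in which the bonds change the electronic energy at B3LYP-D3(BJ)/def2-SVP in the gas phase is 24.0 kcal/mol below the complex of the two partners, with C4-C7 at 1.55 Å (bond order 0.94), O5-C6 at 1.94 Å (0.59).

One question is left, the one about sequence. I have two new bonds and one step. I do not settle this by eye from two stops. I take the answer from the whole course of the bond orders: along the path C4-C7 changes before O5-C6.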